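`CC(=O)/[CH:2]=[CH:4]/[CH:1]=[CH2:3].C/[N:9]=[CH:7]/C1CC1`

The question is how high the barrier of this step lies, and what that number means when one saddle point can be quoted in several kinds of energy.

The acetyl group sits on C2, at one end of the conjugated chain C2, C4, C1, C3, and C3 is a methylene end. In the second molecule, a cyclopropyl group sits on C7 and a methyl group on N9. The step as drawn is `CC(=O)/[CH:2]=[CH:4]/[CH:1]=[CH2:3].C/[N:9]=[CH:7]/C1CC1>>CC(=O)[C@H:2]1[CH:4]=[CH:1][CH2:3][C@@H:7](C2CC2)[N:9]1C`.

As drawn, from left to right, this step is a hetero-Diels-Alder reaction of a diene with a heterodienophile.

C3-C7 forms, C2-N9 forms, C7-N9 drops to a single bond, C1-C4 rises to a double bond, and C3-C1 and C4-C2 drop to single bonds. The product ring, made of C2, C4, C1, C3, C7 and N9, has six atoms.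

The forecaster reasoned that the acetyl group would draw electron density from the diene and that the imine would be only modestly activated. It concluded that neither partner would suit the other and that the barrier should lie in the range of mismatched pairs. The forecaster argued that two new single bonds in place of two pi bonds should release energy. It reasoned that the new carbon-nitrogen bond should yield less than a carbon-carbon bond would, and that the lost conjugation between the acetyl group and the diene should reduce the gain further.

In what follows, energies are given in electronic energy at ωB97M-V/def2-TZVP//B3LYP-D3(BJ)/def2-SVP in the gas phase and a barrier is counted from the separated molecules, unless something else is named. On that convention, the calculation arrives at a barrier of 26.7 kcal/mol at ωB97M-V/def2-TZVP//B3LYP-D3(BJ)/def2-SVP in the gas phase, in electronic energy, above the separated molecules. The blind forecast of 27.0 kcal/mol for the barrier in electronic energy above the separated molecules at ωB97M-V/def2-TZVP//B3LYP-D3(BJ)/def2-SVP in the gas phase turned out 0.3 kcal/mol too high, which counts as a hit.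

The same saddle point can now be taken through the other kinds of energy. Next in line comes a barrier of 28.8 kcal/mol at ωB97M-V/def2-TZVP//B3LYP-D3(BJ)/def2-SVP in the gas phase, in electronic energy with zero-point energy, above the separated molecules.

The enthalpy of activation is the heat content of the saddle point minus that of the separated molecules, with zero-point and thermal energy included in both. For this step it appears as a barrier of 27.7 kcal/mol at ωB97M-V/def2-TZVP//B3LYP-D3(BJ)/def2-SVP in the gas phase, in enthalpy, above the separated molecules. At B3LYP-D3(BJ)/def2-SVP in the gas phase, enthalpy in place of electronic energy moves the barrier, counted from the separated molecules, by 1.0 kcal/mol: the two values count as about the same.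

Free energy is the next kind, and the step stands at a barrier of 42.9 kcal/mol at ωB97M-V/def2-TZVP//B3LYP-D3(BJ)/def2-SVP in the gas phase, in free energy (harmonic, 1 atm), above the separated molecules. At B3LYP-D3(BJ)/def2-SVP in the gas phase, free energy (harmonic, 1 atm) in place of electronic energy raises the barrier, counted from the separated molecules, by 16.2 kcal/mol. The treatment of the low modes is the next choice, which leaves a barrier of 43.4 kcal/mol at ωB97M-V/def2-TZVP//B3LYP-D3(BJ)/def2-SVP in the gas phase, in free energy (low modes after Grimme, 1 atm), above the separated molecules. Last comes the standard state, with a barrier of 41.0 kcal/mol at ωB97M-V/def2-TZVP//B3LYP-D3(BJ)/def2-SVP in the gas phase, in free energy (harmonic, 1 M), above the separated molecules and a barrier of 41.6 kcal/mol at ωB97M-V/def2-TZVP//B3LYP-D3(BJ)/def2-SVP in the gas phase, in free energy (low modes after Grimme, 1 M), above the separated molecules.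

The path ends at a reaction energy of -26.6 kcal/mol at ωB97M-V/def2-TZVP//B3LYP-D3(BJ)/def2-SVP in the gas phase, in electronic energy, between the minima at the two ends of the path. The same two minima show a reaction energy of -22.9 kcal/mol at B3LYP-D3(BJ)/def2-SVP in the gas phase, in electronic energy, between the minima at the two ends of the path. The separated molecules give a reaction energy of -29.2 kcal/mol at ωB97M-V/def2-TZVP//B3LYP-D3(BJ)/def2-SVP in the gas phase, in electronic energy, between the separate, relaxed molecules of the two sides. The blind forecast of -22.0 kcal/mol for the reaction energy in electronic energy between the separate, relaxed molecules of the two sides at ωB97M-V/def2-TZVP//B3LYP-D3(BJ)/def2-SVP in the gas phase turned out 7.2 kcal/mol too high.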